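Student: How does the reaction `C[N:6]=[CH2:1].NC(=O)[C:4](=[O:2])[CH3:9]>>C[N:6]([O:2][C:4](C(N)=O)=[CH2:9])[CH3:1]` run along its path, and where on that path does its transition state lie?

Start with what the drawn structures show. The first molecule, `[CH2:1]=[N:6]C`, is a small imine. Its nitrogen N6 carries a methyl group and is doubly bonded to the methylene carbon C1. The second molecule, `[CH3:9][C:4](=[O:2])C(N)=O`, has a ketone carbon C4 doubly bonded to O2. On one side of C4 sits the methyl carbon C9, which holds H9, and on the other side sits a primary amide group. In the product `[CH2:9]=[C:4]([O:2][N:6](C)[CH3:1])C(N)=O` the hydrogen has moved. C9-H9 breaks and C1-H9 forms, which turns C1 into a methyl carbon. N6-O2 forms as a new bond between the two molecules. C4-C9 rises to a double bond, C4-O2 drops to a single bond, and C1-N6 drops to a single bond. At the transition state the reacting atoms C1, N6, O2, C4, C9 and H9 make a ring of six atoms.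

What would one expect from the structures alone? The forecaster reasoned that the ketone oxygen must give up a strong double bond in exchange for a weak bond to nitrogen. It reasoned that the methyl hydrogens on C9 are reluctant to leave, and that the balance of bonds is unfavourable overall. The transition state should therefore come late, and the barrier was expected to be high. The forecaster thought that the hydrogen transfer would lead, with C9-H9 stretching before C1-H9 forms, and that the nitrogen-oxygen bond would close at the end. The forecaster expected a single stage without an intermediate, since the hydrogen transfer and the ring closure should be coupled through the same ring of atoms.

Now follow the path itself. Two conventions come in front of the numbers: what follows is electronic energy at B3LYP-D3(BJ)/def2-SVP in the gas phase wherever nothing else is named, with each barrier counted from the complex of the two partners. Likewise, by bond order is meant the Wiberg bond order in the IAO basis, by charge the IAO charge.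

Look at the start of the stretch, at where H9 stands between its two carbons and at the gap between N6 and O2: at 3% of the stretch of the path in which the bonds change the electronic energy at B3LYP-D3(BJ)/def2-SVP in the gas phase is 25.1 kcal/mol above the complex of the two partners, with C1-H9 at 1.90 Å (bond order 0.06), N6-O2 at 2.19 Å (0.05), C9-H9 at 1.12 Å (0.86).

Next, keep your eye on the same three contacts at the top of the profile, where at 45% of that stretch the energy is 57.1 kcal/mol, with C1-H9 at 1.19 Å (bond order 0.71), N6-O2 at 1.98 Å (0.42), C9-H9 at 1.75 Å (0.19). As for its place, the transition state comes at 45% of the stretch of the path in which the bonds change.

The climb then comes out as a 57.1 kcal/mol barrier in electronic energy above the complex of the two partners at B3LYP-D3(BJ)/def2-SVP in the gas phase. On the same geometries the second method gives a 64.6 kcal/mol barrier in electronic energy above the complex of the two partners at ωB97M-V/def2-TZVP//B3LYP-D3(BJ)/def2-SVP in the gas phase.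

Do the bonds change together or one after the other? For the new bond to hydrogen, along the path C1-H9 changes before N6-O2. For the old one, along the path C9-H9 changes before N6-O2.

That leaves the forecast. On the height of the climb, the blind forecast of 40.0 kcal/mol for the barrier in electronic energy above the complex of the two partners at B3LYP-D3(BJ)/def2-SVP in the gas phase was 17.1 kcal/mol too low. The blind forecast that the transition state would be late holds: judged by how far the bond changes have come, the transition state is late. Turning to the two bonds of H9: the forecast that C9-H9 would change before C1-H9 along the path stays open: the calculation does not settle it. And for the form of the profile, the forecast that the path would run in one stage holds: the path has a single stage.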